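`C[C:8]#[N+:5][O-:6].FC(F)(F)[N:1]=[CH2:3]`

The ring of atoms in which the bonds change runs through C8, N5, O6, C3 and N1, five atoms in all, in the reaction `C[C:8]#[N+:5][O-:6].FC(F)(F)[N:1]=[CH2:3]>>C[C:8]1=[N:5][O:6][CH2:3][N:1]1C(F)(F)F`. The step drawn here, read from left to right, is a 1,3-dipolar cycloaddition of a nitrile oxide to an imine. On the left stands the nitrile oxide `C[C:8]#[N+:5][O-:6]`, in which C8 carries a methyl group and is joined to N5 by a triple bond. N5 bears a formal positive charge, and the terminal oxygen O6 bears a formal negative charge. Beside it stands the imine `[CH2:3]=[N:1]C(F)(F)F`, whose double bond joins N1 to C3. N1 bears a trifluoromethyl group, and C3 is a methylene end with two hydrogens. The right side holds a single molecule, `C[C:8]1=[N:5][O:6][CH2:3][N:1]1C(F)(F)F`, a five-membered ring with one oxygen, two nitrogens and no formal charges. Two bonds are new on this side. Of the two ways of pairing the ends, the one drawn has C8-N1 as a new bond between the nitrile oxide carbon and the imine nitrogen, and O6-C3 as a new bond between the oxygen and the methylene end. None of the drawn connections disappears altogether. C8-N5 drops from a triple to a double bond, and N1-C3 drops to a single bond. The two reaction energies told here are taken between the separate, relaxed molecules of the two sides, as the product side's energy less the reactant side's; energies, geometries and harmonic frequencies alike come from B3LYP-D3(BJ)/def2-SVP, gas phase; throughout this class two molecules become one. This step has an electronic reaction energy of -40.9 kcal/mol; with zero-point energy it stands at -36.7 kcal/mol: a correction of +4.2 kcal/mol. Every vibration keeps some energy even at absolute zero, its zero-point energy; two molecules end as one, so free motion has turned into further vibrations, and the product side holds more zero-point energy. Whatever the class, over 22,029 computed steps in which two molecules become one, the largest with 28 non-hydrogen atoms, the corrections have their median at +4.5 kcal/mol; +3.4 kcal/mol to +5.6 kcal/mol holds four in five; without a class to go by, the estimate is the electronic reaction energy plus 4.5 kcal/mol, give or take 1.1 kcal/mol. That margin comes from the classes counted, most of them cycloadditions, and holds less often outside them. In this class by itself 74 steps are counted: a median correction of +4.1 kcal/mol, with four in five from +3.5 kcal/mol to +5.0 kcal/mol; this step's own correction lies inside that range. The finer rule puts the reaction energy with zero-point energy of a further step of the class at its electronic reaction energy plus 4.1 kcal/mol, margin 0.9 kcal/mol, as far as that range reaches from the median; such a margin covers the correction alone and says nothing of how accurate either reaction energy is. This step by the coarser rule: -36.4 kcal/mol, against -36.7 kcal/mol from the calculation, a gap of 0.3 kcal/mol, inside that rule's margin of 1.1 kcal/mol. By the class's rule the estimate is -40.9 kcal/mol plus 4.1 kcal/mol, or -36.8 kcal/mol: a gap of 0.1 kcal/mol to the computed -36.7 kcal/mol, inside that rule's margin of 0.9 kcal/mol; here the class's rule comes nearer.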